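`COC[CH2:7][CH2:6][Se@@:1](C)=[O:4]`

A single group separates the two reactants: the substituent on C7. In `COC[CH2:7][CH2:6][Se@@:1](C)=[O:4]` it is methoxymethyl, joined to C7 through a methylene carbon, and in `CC(=O)N[CH2:7][CH2:6][Se@@:1](C)=[O:4]` it is acetamido, joined to C7 through nitrogen. C6, the selenium centre Se1 with its methyl group and the oxygen O4 are shared by both.

Where does that group sit relative to the reacting atoms? The methoxymethyl member, drawn with its labels, reacts as `COC[CH2:7][CH2:6][Se@@:1](C)=[O:4]>>COC[CH:7]=[CH2:6].C[Se:1][OH:4]`, and the acetamido member reacts in the same way. O4 takes up H7 from C7: H7-O4 forms, H7-C7 breaks, C6-Se1 breaks, Se1-O4 drops to a single bond and C7-C6 rises to a double bond. The reacting atoms form a ring of five atoms at the transition state. The varied group therefore stands directly on an atom that loses a bond.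

This leaves three questions. How high is the barrier in each member? How far has each bond come at each transition state? What charge does C7 carry?

The barrier comes first. What follows is electronic energy at ωB97M-V/def2-TZVP on geometries from B3LYP-D3(BJ)/def2-SVP in the gas phase wherever nothing else is named, with each barrier counted from the reactant at its lowest located minimum. For this pair, from the acetamido member to the methoxymethyl member the barrier in electronic energy above the reactant at its lowest located minimum at ωB97M-V/def2-TZVP//B3LYP-D3(BJ)/def2-SVP in the gas phase goes down by 3.0 kcal/mol, from 30.0 kcal/mol to 27.0 kcal/mol.

Now the two transition states. By bond order is meant the Wiberg bond order in the IAO basis, by charge the IAO charge, at B3LYP-D3(BJ)/def2-SVP. The group stands on C7. The next bond to ask about is H7-C7, the one that C7 loses, beside H7-O4, the one that takes up H7. How has H7 shared itself between C7 and O4 in the methoxymethyl member? At the transition state of the methoxymethyl member, H7-C7 and H7-O4 are about equally far along. And in the acetamido member? H7-C7 and H7-O4 are about equally far along at the transition state of the acetamido member.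

Where on the path do these saddle points stand? In the calculation, the transition state is central in both members.

What of the other reacting atoms and bonds? Side by side, the two members are about the same in the share of its change in bond order that H7-O4 has made, the share of its change in bond order that H7-C7 has made, the share of its change in bond order that C6-Se1 has made, the charge on H7, the charge on C6, the charge on Se1 and the charge on O4, all at the transition state.

What charge sits on C7, the atom that carries the varied group? The charge on C7 at the transition state of the acetamido member, -0.19 e, is more positive than that at the transition state of the methoxymethyl member, -0.30 e.

Where does each step end? The methoxymethyl member gives `C=CCOC` and `C[Se]O`, and the acetamido member gives `C=CNC(C)=O` and the same selenium product. For these separated products, the reaction energy in electronic energy between the separate, relaxed molecules of the two sides at ωB97M-V/def2-TZVP//B3LYP-D3(BJ)/def2-SVP in the gas phase for the methoxymethyl member, 3.6 kcal/mol, is higher than that for the acetamido member, 0.6 kcal/mol.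

Last, the barriers once more: the barrier in electronic energy above the reactant at its lowest located minimum at B3LYP-D3(BJ)/def2-SVP in the gas phase for the methoxymethyl member, 20.7 kcal/mol, is lower than that for the acetamido member, 22.0 kcal/mol.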